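A: The forecaster could see the structures, the bonds that change, the level, the medium and what was asked; it could see no number of the calculation. The step runs `CCOC(=O)[CH2:4][C:2](C)(C)[S@:8](C)=[O:9]>>CCOC(=O)[CH:4]=[C:2](C)C.C[S:8][OH:9]`. As drawn, from left to right, this step is a sulfoxide syn elimination.

B: What can be read off the drawing?

A: S8 carries O9 and a methyl group, and it is bonded to C2. C2 bears two methyl groups. Next to it stands C4, which holds H4 and the ester group. H4-O9 forms, while H4-C4 and C2-S8 break. C4-C2 rises to a double bond, and S8-O9 drops to a single bond. The products are `CCOC(=O)C=C(C)C` and `CSO`.

B: How did the forecaster get from there to a barrier?

A: It reasoned that the carbon-sulfur bond would be weak at a tertiary carbon. The forecaster thought that the new alkene would be well stabilised by its substituents. It expected the ester to make H4 unusually acidic and to spread the negative charge building at C4 into the carbonyl. The barrier should then lie well below that of a plain dialkyl sulfoxide, and the forecaster guessed a figure for it.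

B: And the geometry?

A: The forecaster expected H4 to stand roughly midway between C4 and O9, slightly closer to O9. It reasoned that an acidic hydrogen would transfer readily and that the carbon-sulfur bond would stretch behind it. The forecaster guessed a length for each of the two bonds to H4. The forecaster judged that the transition state would be central, with bonds half broken and half formed.

B: Now the calculation. How high is the climb?

A: Unless the sentence names something else, read every energy as electronic energy at PBE0-D3(BJ)/def2-TZVP on geometries from B3LYP-D3(BJ)/def2-SVP in the gas phase and every barrier as measured from the minimum at the reactant end of the path. For this step the calculation gives a barrier of 21.3 kcal/mol above the minimum at the reactant end of the path, in electronic energy at PBE0-D3(BJ)/def2-TZVP//B3LYP-D3(BJ)/def2-SVP in the gas phase. The blind forecast of 25.0 kcal/mol for the barrier in electronic energy above the minimum at the reactant end of the path at PBE0-D3(BJ)/def2-TZVP//B3LYP-D3(BJ)/def2-SVP in the gas phase came out 3.7 kcal/mol too high.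

B: And the far end of the path?

A: The step comes with a 9.7 kcal/mol reaction energy between the minima at the two ends of the path, in electronic energy at PBE0-D3(BJ)/def2-TZVP//B3LYP-D3(BJ)/def2-SVP in the gas phase.

B: What does the transition state look like?

A: In the transition state, the ester carbonyl group is s-cis to the forming C4-C2 double bond. The optimised structure has a single imaginary frequency of 1295i cm-1 and an angle H4-C4-C2-S8 of 12° at the transition state.

B: Which bonds carry that mode?

A: On the carbon side of H4, of the stretching of the three forming and breaking bonds in the imaginary mode, H4-C4 makes up 51%. On the oxygen side, of the stretching of the three forming and breaking bonds in the imaginary mode, H4-O9 makes up 49%. For the carbon-sulfur bond, of the stretching of the three forming and breaking bonds in the imaginary mode, C2-S8 makes up 0%.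

B: Take the lengths now, starting with H4-C4.

A: The calculation has H4-C4 measuring 1.11 Å at the reactant end of the path and H4-C4 measuring 1.39 Å at the transition state. The forecast of 1.38 Å for H4-C4 came out 0.01 Å too short, which counts as a hit.

B: The oxygen side?

A: The optimised structure has H4-O9 measuring 1.23 Å. The forecast of 1.24 Å for H4-O9 came out 0.01 Å too long, which counts as a hit. The path closes with H4-O9 measuring 0.97 Å at the product end of the path.

B: And C2-S8?

A: Here the computed values are C2-S8 measuring 1.92 Å at the reactant end of the path and C2-S8 measuring 2.27 Å at the transition state.

B: How far has each bond come?

A: By bond order is meant the Wiberg bond order in the IAO basis, by charge the IAO charge, at B3LYP-D3(BJ)/def2-SVP. The structure shows an H4-O9 bond order of 0.45 at the transition state, an H4-C4 bond order of 0.42 and a C2-S8 bond order of 0.50. For the alkene bond it shows a C4-C2 bond order of 1.22. In direct comparison, the bond order of H4-C4 at the transition state, 0.42, is smaller than that of C2-S8, 0.50.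

B: And as a share of each bond's whole change?

A: H4-O9 stands at 52% of its change in bond order at the transition state, and H4-C4 stands at 54% of its change in bond order. For the carbon-sulfur bond, C2-S8 stands at 36% of its change in bond order. Set side by side, at the transition state, H4-C4 and H4-O9 are about equally far along. At the transition state, H4-O9 is further along than C2-S8.

B: What do the charges on the sulfur and oxygen do?

A: O9 carries a charge of -0.87 e on O9 at the reactant end of the path and then a charge of -0.70 e on O9 at the transition state. S8 carries a charge of 0.99 e on S8 at the reactant end of the path and then a charge of 0.69 e on S8 at the transition state.

B: And over the whole path?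

A: Along the path H4-C4 and H4-O9 change together, and along the path the bonds change in one stage. The calculation also has a synchronicity of 0.88 at the transition state. The three forming and breaking bonds have made 47% of their change in bond order on average at the transition state. The blind forecast that the transition state would be central holds: the transition state is central.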